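Notes to self on the sulfoxide elimination `C[S@:5](=[O:3])[CH2:8][CH2:2]C(F)(F)F>>C[S:5][OH:3].FC(F)(F)[CH:2]=[CH2:8]`.

On seeing the structures, the forecaster thought of a cyclic transfer in which everything would happen in one go. It reasoned that the sulfinyl oxygen would pull the hydrogen off the carbon next to the trifluoromethyl group while the carbon-sulfur bond would let go. The forecaster argued that the breaking carbon-sulfur bond should be weak and that the new oxygen-hydrogen bond should be strong. It reasoned that the transition state would be well organised, so the climb should stay within reach for a thermal reaction. The forecaster thought the trifluoromethyl group would make the hydrogen more acidic and would steady negative charge growing on the carbon that gives it up. On that argument the barrier was expected to come out below that of a plain dialkyl sulfoxide. The forecaster judged that the alkene would get small help from the trifluoromethyl group, so the energy change over the step should be small. From this the forecaster concluded that the transition state should be balanced between the two ends. For the geometry, the forecaster pictured a carbon-sulfur bond that would be clearly stretched beyond its resting length. The oxygen-hydrogen contact was expected to be on its way but still incomplete.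

Bookkeeping from the drawings, for later. The reactant is `C[S@:5](=[O:3])[CH2:8][CH2:2]C(F)(F)F`, and the products are `C[S:5][OH:3]` and `[CH2:8]=[CH:2]C(F)(F)F`. O3 sits on S5, S5 is bonded to C8, C8 to C2, and C2 carries H2 and the trifluoromethyl group. H2-O3 forms. H2-C2 breaks and C8-S5 breaks. The drawn products show C2-C8 as a double bond, and O3-S5 drops from a double to a single bond.

Now the computed geometry, starting with the hydrogen. In the optimised structures there is H2-C2 at 1.10 Å at the reactant end of the path, and the saddle point has H2-C2 at 1.41 Å at the transition state. The partner contact to oxygen appears as H2-O3 at 1.21 Å. The forecast of 1.30 Å for H2-O3 came out 0.09 Å too long, which counts as a hit. For reference, the finished sulfenic acid has H2-O3 at 0.97 Å at the product end of the path.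

Then the sulfur side. The starting sulfoxide shows C8-S5 at 1.86 Å at the reactant end of the path, and the saddle point shows C8-S5 at 2.32 Å at the transition state. On this distance, the forecast of 2.35 Å for C8-S5 came out 0.03 Å too long, which counts as a hit.

How far has each bond come? A convention to fix beforehand: charges are IAO charges and bond orders are Wiberg bond orders in the IAO basis, at B3LYP-D3(BJ)/def2-SVP. For the hydrogen pair, H2-O3 stands at 56% of its change in bond order at the transition state, and H2-C2 stands at 56% of its change in bond order. For the sulfur bond, C8-S5 stands at 44% of its change in bond order. Over the set, the three forming and breaking bonds have made 52% of their change in bond order on average. Where the saddle point lies on the path: the blind forecast that the transition state would be central holds: the saddle point is central.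

Last, the energy. Convention for that: the level is ωB97M-V/def2-TZVP//B3LYP-D3(BJ)/def2-SVP in the gas phase and the energies are given in electronic energy, unless something else is named; a barrier is counted from the minimum at the reactant end of the path. The calculation gives a barrier of 33.9 kcal/mol in electronic energy above the minimum at the reactant end of the path at ωB97M-V/def2-TZVP//B3LYP-D3(BJ)/def2-SVP in the gas phase. The blind forecast of 28.0 kcal/mol for the barrier in electronic energy above the minimum at the reactant end of the path at ωB97M-V/def2-TZVP//B3LYP-D3(BJ)/def2-SVP in the gas phase came out 5.9 kcal/mol too low.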